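`[CH:8]#[N+:5][CH2-:7].C[C:3]#[C:4]Cc1ccccc1`

Which bonds must be made and which broken among C3, C4, N5, C7 and C8 in `[CH:8]#[N+:5][CH2-:7].C[C:3]#[C:4]Cc1ccccc1>>C[C:3]1=[C:4](Cc2ccccc2)[CH2:7][N:5]=[CH:8]1`? As drawn, from left to right, this step is a 1,3-dipolar cycloaddition of a nitrile ylide to an alkyne.

Two bonds form, C8-C3 and C7-C4, and no bond is gone on the product side. The left side holds two molecules. The nitrile ylide `[CH:8]#[N+:5][CH2-:7]` is a chain of three heavy atoms: C8 carries one hydrogen and is triply bonded to N5, and N5 is singly bonded to C7, which carries two hydrogens. N5 bears a formal positive charge and C7 a formal negative charge. The alkyne `C[C:3]#[C:4]Cc1ccccc1` has its triple bond between C3 and C4; C3 carries a methyl group, and C4 carries a benzyl group, a methylene group joined to a phenyl ring. The right side holds one molecule, `C[C:3]1=[C:4](Cc2ccccc2)[CH2:7][N:5]=[CH:8]1`, a neutral compound built on a new five-membered ring. In this ring, C3-C4 is a double bond, and C8 is doubly bonded to N5. C7 is a ring methylene group between C4 and N5. The methyl group on C3 and the benzyl group on C4 stand on the two ends of that ring double bond.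

Reaction energies are differences between the separate, relaxed molecules of the two sides; the geometries come from B3LYP-D3(BJ)/def2-SVP and stay the same at both levels; the energies are electronic, in the gas phase. This step's reaction energy reads -83.5 kcal/mol at B3LYP/def2-SVP and -90.9 kcal/mol at B3LYP-D3(BJ)/def2-SVP; that is a shift of -7.4 kcal/mol. Among the 296 steps counted for this class, the median shift is -7.3 kcal/mol and eight of ten fall between -9.4 kcal/mol and -5.8 kcal/mol; this step is among those counted and lies inside that span. As to a further step of the class, the class's rule gives its reaction energy at B3LYP-D3(BJ)/def2-SVP as the one at B3LYP/def2-SVP less 7.3 kcal/mol, with a margin of 2.1 kcal/mol, that span's farthest reach from its median; such a margin covers the move from one level to the other and says nothing of the error left at the second. Applied to this step, the rule turns -83.5 kcal/mol into -90.8 kcal/mol (less 7.3 kcal/mol); the value computed at B3LYP-D3(BJ)/def2-SVP is -90.9 kcal/mol, a gap of 0.1 kcal/mol, inside the margin.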